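How far apart do two calculations place the barrier of this step, and what do I allow for on a next step of its kind?

Begin with the groups around the reacting atoms in the reaction as drawn, `[H]/N=[C:1](\[CH:2]=[CH2:6])[CH:8](ON)[CH3:5]>>N=[C:1]=[CH:2][CH3:6].NO[CH:8]=[CH2:5]`. C1 carries a doubly bonded imine nitrogen with its hydrogen, the vinyl group of C2 and C6, and the carbon C8. C8 carries an aminooxy group, one hydrogen and the methyl carbon C5, and H5 is one of the hydrogens on C5. In this step, as in every member of its class, a carbon-hydrogen bond forms, a carbon-carbon bond breaks, a carbon-hydrogen bond breaks, two carbon-carbon single bonds become double bonds and a carbon-carbon double bond becomes a single bond; the members are steps that start from one molecule, all from two public data sets and recomputed here. For the class it counts which bonds change and which of them share an atom, nothing else in the molecule; no member has more than 10 non-hydrogen atoms.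

The reactant `[H]/N=[C:1](\[CH:2]=[CH2:6])[CH:8]([CH3:5])ON` is one open-chain imine. H5 passes from C5 to the vinyl end C6: the C5-H5 bond breaks and the C6-H5 bond forms. At the saddle point the reacting atoms C1, C2, C6, H5, C5 and C8 form a ring of six atoms. The C1-C8 bond breaks, and the molecule parts into two. C2-C6 drops to a single bond and C2-C1 rises to a double bond, which gives `[CH3:6][CH:2]=[C:1]=N`, where C1 bears two double bonds, one to nitrogen and one to C2, and C6 is a new methyl carbon. C8-C5 rises to a double bond, which gives `[CH2:5]=[CH:8]ON`, a vinyl group bearing the aminooxy group on C8.

Electronic energies in the gas phase, barriers from the minimum at the reactant end of the path; both levels on geometries from B3LYP-D3(BJ)/def2-SVP. -0.7 kcal/mol: by so much this step's barrier moves from B3LYP/def2-SVP, 65.0 kcal/mol, to B3LYP-D3(BJ)/def2-SVP, 64.3 kcal/mol. Among the 50 steps of its class computed alike the median move is -1.0 kcal/mol; between -1.5 kcal/mol and -0.2 kcal/mol lie eight of ten: this step lies inside that span. Take the barrier at B3LYP/def2-SVP of a next step computed alike and add the median of its class; the barrier at B3LYP-D3(BJ)/def2-SVP should lie within 0.8 kcal/mol of that: of the steps counted, eight of ten or more bear that out. Taken as it is, this step's barrier at B3LYP/def2-SVP misses the one at B3LYP-D3(BJ)/def2-SVP by 0.7 kcal/mol; the sum with the median, 64.0 kcal/mol, is 0.3 kcal/mol off, within the allowance. The 50 steps counted include this step.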